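The question is which bonds change, between which atoms, in the step `COC(=O)[C:5]1=[C:8](N(C)C(C)=O)[C@@H:3]2O[C@H:2]1[CH:7]=[CH:9]2>>COC(=O)[c:5]1[c:8](N(C)C(C)=O)[cH:3]o[cH:2]1.[CH:9]#[CH:7]`, and what stands at the reacting atoms. C5 carries a methyl ester group, attached through its carbonyl carbon. C8 carries an amide nitrogen, which also bears a methyl group and an acetyl group. C5 and C8 are joined by a double bond as drawn, and neither holds a hydrogen. Next to them stand the two bridgehead carbons: C2 is bonded to C5, and C3 is bonded to C8. Each bridgehead holds one hydrogen and is bonded to the bridging oxygen. The third bridge is a plain double bond between C7 and C9, with one hydrogen on each carbon; C7 is attached to C2, and C9 is attached to C3. The six carbons form a six-membered ring, and the oxygen spans it to close two five-membered rings. As drawn, from left to right, this step is a retro-Diels-Alder loss of an alkyne from a 7-oxanorbornadiene to a furan.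

Two bonds break: C3-C9 and C2-C7, the links that hold the unsubstituted bridge to the bridgeheads. C7-C9 rises to a triple bond, and these two carbons leave as acetylene, `C#C`, each with its hydrogen. In the ring that stays behind, C3-C8 rises to a double bond, C5-C2 rises to a double bond, and C8-C5 drops to a single bond. The oxygen stays bonded to C2 and C3, and no hydrogen changes its atom. The new ring in `COC(=O)[c:5]1[cH:2]o[cH:3][c:8]1N(C)C(C)=O` is a furan: the oxygen is flanked by C2 and C3, each bearing a hydrogen, while the ester group on C5 and the amide group on C8 stand on neighbouring ring carbons.

Counted from the reactant at its lowest located minimum: electronic energies, gas phase, geometries from B3LYP-D3(BJ)/def2-SVP throughout. This step's barrier reads 41.6 kcal/mol at B3LYP-D3(BJ)/def2-SVP and 40.3 kcal/mol at B3LYP-D3(BJ)/def2-TZVP, a move by -1.3 kcal/mol. Of its class 193 steps are computed alike: for them that move has a median of -1.6 kcal/mol, and eight of ten lie between -2.4 kcal/mol and -1.2 kcal/mol: this step lies inside that span. The barrier at B3LYP-D3(BJ)/def2-SVP with the class's median added came within 0.8 kcal/mol of the barrier at B3LYP-D3(BJ)/def2-TZVP in eight of ten or more of these steps: allow for as much on a next step of the class. This step's own sum, 40.0 kcal/mol, misses its barrier at B3LYP-D3(BJ)/def2-TZVP by 0.3 kcal/mol: within the allowance; with nothing added the two barriers lie 1.3 kcal/mol apart; this step is one of the 193 steps counted.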